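Notes to self, starting at the reactant end, where every bond is still as drawn. The two molecules are `C[CH-:3]/[NH+:9]=[N:6]/N` and `[H]/N=[CH:2]\N`, and what comes out is `[H]/N=[C:2](\N)[N:6](N)[NH:9][CH2:3]C`.

Reading the first molecule: C3 carries a methyl group, one hydrogen and the formal negative charge. It is joined to N9, which carries a hydrogen and the formal positive charge. N9 is drawn with a double bond to N6, and N6 holds an amino group. Reading the second molecule: C2 has a double bond to an imine nitrogen, a single bond to an amino group, and the hydrogen H2.

Now the product. C2 keeps its imine nitrogen and its amino group, and it is attached to N6 in place of H2. The former H2 sits on C3, which is then the methylene carbon of an ethyl group. Both formal charges are gone. In bond terms: C3-H2 forms, N6-C2 forms, and C2-H2 breaks. N6-N9, drawn double in the reactant, drops to a single bond. The reacting atoms are C3, N9, N6, C2 and H2, a ring of five atoms at the transition state.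

Questions to carry along the path. Where do the atoms stand, and what is the energy, at a point near the start of the stretch in which the bonds change? Where in that stretch does the transition state lie, and how high is it? Is there one stage to the path, or a second one? What do the three bonds look like at the product end?

Conventions, once: what follows is electronic energy at B3LYP-D3(BJ)/def2-SVP in the gas phase wherever nothing else is named, with each barrier counted from the complex of the two partners. Also, by bond order is meant the Wiberg bond order in the IAO basis, by charge the IAO charge.

The thing to look at near the start is H2, sitting between C2 and C3, and alongside it the gap from N6 to C2. In the calculation, 24% into the stretch of the path in which the bonds change, the electronic energy at B3LYP-D3(BJ)/def2-SVP in the gas phase stands at 25.5 kcal/mol above the complex of the two partners; C3-H2 is 1.72 Å long (bond order 0.13), N6-C2 is 2.21 Å long (0.18), C2-H2 is 1.11 Å long (0.79).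

Next, the top of the profile. As for its position, the transition state lies at 40% of the stretch of the path in which the bonds change. Judged by how far the bond changes have come, the transition state is central. The climb comes out as a 34.7 kcal/mol barrier in electronic energy above the complex of the two partners at B3LYP-D3(BJ)/def2-SVP in the gas phase. On the same geometries the second method returns a 37.6 kcal/mol barrier in electronic energy above the complex of the two partners at ωB97M-V/def2-TZVP//B3LYP-D3(BJ)/def2-SVP in the gas phase.

On the number of stages, the path has a single stage.

For each of the three bonds there is also a computed midpoint, worth noting down one by one. For the new bond to hydrogen, C3-H2 is half changed at 41% of the stretch of the path in which the bonds change. For the old bond to hydrogen, C2-H2 is half changed at 41% of that stretch. For the carbon-nitrogen bond, N6-C2 is half changed at 50% of that stretch.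

Finally the product end, where the things to check are whether H2 has settled on C3, how close N6 has come to C2, and where the energy stands relative to the start. At the computed end of the stretch, 98% into the stretch of the path in which the bonds change, the electronic energy at B3LYP-D3(BJ)/def2-SVP in the gas phase stands at 10.3 kcal/mol below the complex of the two partners; C3-H2 is 1.10 Å long (bond order 0.93), N6-C2 is 1.50 Å long (0.93), C2-H2 is 2.39 Å long (0.01).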